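Notes on this pair, for later.

`[CH3:1][OH:4].FC(F)[C:7](C1CCCC1)=[O:8]>>[CH2:1]=[O:4].FC(F)[C@@H:7](C1CCCC1)[OH:8]`

`[CH3:1][OH:4].FC(F)[C:7](C1OCCO1)=[O:8]>>[CH2:1]=[O:4].FC(F)[C@H:7](C1OCCO1)[OH:8]`

Taken from left to right as drawn, the one reaction is an uncatalysed transfer of two hydrogens from an alcohol to a carbonyl group and so is the other.

Same in the cyclopentyl member and the 1,3-dioxolan-2-yl member: methanol stands on the left with a ketone, and formaldehyde stands on the right with a secondary alcohol. In each ketone C7 is the carbonyl carbon, double-bonded to O8 and carrying a difluoromethyl group. The bond changes are shared too. The right-hand side has two bonds that the left-hand side lacks: H1-C7 and H4-O8. Two bonds are gone: H1-C1 and O4-H4. C1-O4 rises to a double bond. C7-O8 drops to a single bond, and O8 is now a hydroxyl oxygen.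

The one change between the members is the other substituent on C7. In the cyclopentyl member it is a ring of five carbons. In the 1,3-dioxolan-2-yl member it is a five-membered ring of three carbons and two oxygens, bonded to C7 through the carbon between the two oxygens. On both sides of each reaction the group sits on C7 itself, an atom whose bonds change. The two ring oxygens of the 1,3-dioxolan-2-yl group lie two bonds from C7.

One definition serves both members: right-hand side less left-hand side, taken between the separate, relaxed molecules of the two sides; gas phase and electronic energy are common to the four reaction energies; the structures of reactants and products were optimised once, at B3LYP-D3(BJ)/def2-SVP, and both levels use them; two reaction energies within 1.0 kcal/mol of each other are too close to call; otherwise the more negative one is named as the lower.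

For the reaction energy at M06-2X/def2-TZVP the calculation returns 2.9 kcal/mol for the cyclopentyl member and -5.1 kcal/mol for the 1,3-dioxolan-2-yl member: a difference of 8.0 kcal/mol, and the 1,3-dioxolan-2-yl member lies lower.

At ωB97M-V/def2-TZVP, 3.1 kcal/mol is computed as the reaction energy of the cyclopentyl member, -4.9 kcal/mol as that of the 1,3-dioxolan-2-yl member: a difference of 8.0 kcal/mol, and the 1,3-dioxolan-2-yl member lies lower.

The difference, the 1,3-dioxolan-2-yl member's reaction energy less the cyclopentyl member's, is itself a reaction energy: that of a formal exchange, the 1,3-dioxolan-2-yl member's reaction run forwards and the cyclopentyl member's run backwards.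

As the level changes, the cyclopentyl member's reaction energy shifts by +0.2 kcal/mol, the 1,3-dioxolan-2-yl member's by +0.2 kcal/mol: the difference stays at -8.0 kcal/mol, the same to the tenth.

The count for this class covers 249 pairs built from 225 reactions: by size, reaction energies shift by 0.2 kcal/mol in the median and differences change by 0.2 kcal/mol; eight in ten differences change by no more than 0.4 kcal/mol; 154 pairs can be ranked at M06-2X/def2-TZVP, and at ωB97M-V/def2-TZVP the ranking is unchanged in 150, reversed in none and lost, as too close, in 4; that count includes this pair.

Given a further pair from this class, carry the difference at M06-2X/def2-TZVP over unchanged; eight times out of ten the difference at ωB97M-V/def2-TZVP lies within 0.4 kcal/mol of that; in 150 of the 154 ranked pairs the lower member stays the same; single reaction energies are shifted no more than differences in this class: 0.2 kcal/mol against 0.2 kcal/mol in the median; whether either level is right in itself, these counts do not say.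

In this pair the difference is the same to the tenth at both settings, within the rule's 0.4 kcal/mol; and the 1,3-dioxolan-2-yl member keeps the lower reaction energy from M06-2X/def2-TZVP to ωB97M-V/def2-TZVP.

How often such an estimate holds was counted on some computed cases of the class; for further cases it may hold less often.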